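In `[H]/[N:1]=[CH:4]/[C:9](C)=[CH:7]/O.C[CH3:2]>>C/[C:9](=[CH:4]/[NH2:1])[CH:7](O)[CH2:2]C`, the unsaturated partner carries a hydroxyl group on C7, a methyl group on C9 and one hydrogen each on N1 and C4, and the other partner is ethane.

The steps of one class all share one pattern of changing bonds between the same elements; in this step a carbon-carbon bond forms, a hydrogen-nitrogen bond forms, a carbon-hydrogen bond breaks, a carbon-carbon single bond becomes a double bond, a carbon-carbon double bond becomes a single bond and a carbon-nitrogen double bond becomes a single bond; the members are steps that start from two molecules, taken from a public data set and computed anew. Of a structure only the changing bonds, and which of them have an atom in common, decide on membership; 9 non-hydrogen atoms is the largest member's size.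

The chain of the unsaturated partner runs N1, C4, C9, C7, and as drawn it has a double bond between N1 and C4, a single bond between C4 and C9, and a double bond between C9 and C7. Ethane takes part through C2, whose neighbour is a methyl group, and through H2, one of the hydrogens on C2. At one end of the chain, C7-C2 forms. At the other end, C2-H2 breaks and N1-H2 forms in the same step. Within the chain, N1-C4 drops to a single bond, C9-C4 rises to a double bond and C7-C9 drops to a single bond. At the saddle point the reacting atoms N1, C4, C9, C7, C2 and H2 form a ring of six atoms. In the open-chain product `C[CH2:2][CH:7](O)/[C:9](C)=[CH:4]\[NH2:1]`, C7 now bears an ethyl group beside its hydroxyl group and one hydrogen, and N1 is an amino nitrogen with two hydrogens.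

The geometries come from B3LYP-D3(BJ)/def2-SVP; the barriers, electronic energies in the gas phase, count from the separated molecules. This step's barrier reads 47.2 kcal/mol at M06-2X/def2-TZVP and 48.4 kcal/mol at ωB97M-V/def2-TZVP, a move by +1.2 kcal/mol. Among the 51 steps of its class computed alike the median move is +0.7 kcal/mol; between -0.1 kcal/mol and +1.1 kcal/mol lie eight of ten: this step lies over the upper end of that span. The class moves by +0.7 kcal/mol in the median, by less than its allowance; on a single step the median may help or not; what carries over to a next step computed alike is the barrier at M06-2X/def2-TZVP plus the class's median, with an allowance of 0.8 kcal/mol, as an estimate of the barrier at ωB97M-V/def2-TZVP: in the class itself that held for eight of ten or more of the steps. Two distances for this step: 1.2 kcal/mol between its barriers at M06-2X/def2-TZVP and at ωB97M-V/def2-TZVP as they stand, 0.5 kcal/mol once the median is added (47.9 kcal/mol): the latter is within the allowance; the allowance is the greater distance from the median to an end of the span, so a step past the end nearer the median may still lie within it. This step belongs to the 51 steps counted.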